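Start with the groups on the reacting atoms in `CC(C)C[C:9]([C:5](C)=[O:7])=[C:2]=[O:4].[CH2:6]=[O:1]>>CC(C)C[C:9]1=[C:5](C)[O:7][CH2:6][O:1][C:2]1=[O:4]`. C9 carries an isobutyl group and is joined to two further carbons, C2 and C5. C2 is the central carbon of the ketene unit, double-bonded to C9 on one side and to O4 on the other, and it bears no substituent. C5 is the carbonyl carbon of an acetyl group: it bears a methyl group and is double-bonded to O7, and its single bond goes to C9. The second molecule is formaldehyde, `[CH2:6]=[O:1]`, where C6 bears two hydrogens and O1 bears nothing else.

As drawn, from left to right, this step is a [4+2] cycloaddition of an alpha-oxoketene with a carbonyl compound to a 1,3-dioxin-4-one.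

Two bonds form, and each links the two molecules. O7-C6 forms between the acetyl oxygen and the formaldehyde carbon. C2-O1 forms between the central ketene carbon and the formaldehyde oxygen. So the chain O7, C5, C9, C2 supplies four ring atoms and formaldehyde supplies the other two. Inside the chain, O7-C5 drops to a single bond, C5-C9 rises to a double bond and C9-C2 drops to a single bond. In formaldehyde, C6-O1 drops to a single bond. The isobutyl and methyl groups are untouched as drawn.

What is new in the product, `C[C:5]1=[C:9](CC(C)C)[C:2](=[O:4])[O:1][CH2:6][O:7]1`, is a six-membered ring in which the methylene carbon C6 stands between O7 and O1. C5 now bears the methyl group and O7, C9 keeps its isobutyl group, and C2 bears O1 alongside O4, which stays outside the ring, double-bonded to C2.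

B3LYP-D3(BJ)/def2-SVP, gas phase, for energies, geometries and harmonic frequencies alike; in this class two molecules meet at the saddle point, and both barriers count from the separated molecules. Zero-point energy is what a molecule's vibrations keep at absolute zero; a barrier takes in its change from starting point to saddle point. In electronic energy 2.2 kcal/mol, with zero-point energy 4.8 kcal/mol: this reaction's correction comes to +2.6 kcal/mol. Over 66 counted reactions of the class: a median of +1.8 kcal/mol, +1.4 kcal/mol to +2.2 kcal/mol for four in five. Adding 1.8 kcal/mol to the electronic barrier of each of these reactions gave the one with zero-point energy to within 0.4 kcal/mol in at least four cases in five: the margin to keep. 2.2 kcal/mol plus 1.8 kcal/mol makes 4.0 kcal/mol; computed: 4.8 kcal/mol; the gap, 0.8 kcal/mol, lies outside the margin.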